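The forecaster could see the drawn structures, the bonds that change, the level and the medium. It could see no number from the calculation. The reaction as drawn was this: `c1cccc([C@@H](N2CCN([c:7]3[cH:3][cH:2]c(NC(=O)c4ccccc4-c4cnccc4)cc3C#N)CC2)C(NCC)=O)c1.[CH3:5]>>c1cccc(c1C(=O)NC1=[CH:2][C@@H:3]([C:7](C(C#N)=C1)N1CCN([C@@H](C(=O)NCC)c2ccccc2)CC1)[CH3:5])-c1cccnc1`

What do the structures themselves say? The ring carbon C3 bears a hydrogen and lies between C2 and C7, and C7 carries a piperazine nitrogen. The methyl carbon is C5. The bond that forms is C3-C5, and in the product C3 carries both its hydrogen and the methyl group. The product is drawn with the radical centre on C7. What happens here is an addition of a small carbon radical to a ring carbon of a six-membered aromatic ring.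

How high should the barrier be? The forecaster reasoned that the methyl radical would be reactive and nearly neutral in polarity. It expected an electronic barrier close to that for addition to plain benzene, perhaps slightly lower. The forecaster thought that the amino nitrogen on C7 might give a small stabilisation of the spin. It judged that the amide and cyano groups would have only weak effects. The forecaster argued that bringing two separated species together should carry a further free-energy cost because translational and rotational entropy would be lost. It concluded that this cost, placed on top of the electronic barrier, would give its figure for the free energy barrier.

How long should the new bond be at the transition state? The forecaster reasoned that the step would release energy, so the transition state should be early and the forming bond long. It saw no reason for a large shift from the separation it assumed for methyl addition to aromatic rings.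

Now the energies. The zero is the isolated molecules, with gas-phase free energy (Grimme's treatment of low modes, 298 K, 1 atm). Both geometries and energies rest on OrbMol v2, a neural network potential.

What does it cost to reach the transition state? For this step the calculation gives a 19.0 kcal/mol barrier. The blind forecast of 16.5 kcal/mol for the barrier proved 2.5 kcal/mol too low. The path began from a single starting conformer.

And what separates the two sides? Here the computation gives a -4.3 kcal/mol reaction energy between the isolated, relaxed molecules of the two sides.

What happens to the ring bonds at C3? The computed geometries have C7-C3 at 1.40 Å at the reactant end, C7-C3 at 1.43 Å at the saddle and C7-C3 at 1.51 Å at the path's product end. The other ring bond at this carbon shows a C3-C2 distance of 1.38 Å in the path's first minimum, C3-C2 at 1.40 Å in the transition structure and C3-C2 at 1.49 Å at the product end of the path.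

One question remains, the new bond itself. The optimised structures have a C3-C5 distance of 1.55 Å at the path's product end and C3-C5 at 2.19 Å at the saddle. The forecast of 2.30 Å for C3-C5 ended up 0.11 Å too long. The potential was fitted to ωB97M-V with def2-TZVPD. A fit to DFT on like steps raised the energy of the separated reactants by four tenths of a kcal/mol.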